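In `CC(C)(C)[C:6]1=[CH:5][C@H:4](C)[C:9](=O)[O:1][CH2:8]1>>CC(C)(C)[C:6](/[CH:5]=[CH:4]\C)=[CH2:8].O=[C:9]=[O:1]`, two bonds have to break, C4-C9 and C8-O1, and every bond that is made arises between atoms already joined in the ring. C4-C5 rises to a double bond, C6-C8 rises to a double bond, O1-C9 rises to a double bond, and C5-C6 drops to a single bond. The reactant is a six-membered ring of C4, C5, C6, C8, O1 and C9, with a tert-butyl group on C6, a methyl group on C4 and a carbonyl oxygen on C9. Opening this ring gives two molecules, the diene `C=C(/C=C\C)C(C)(C)C` and carbon dioxide, `O=C=O`. As drawn, from left to right, this step is a retro-hetero-Diels-Alder loss of carbon dioxide from a 3,6-dihydro-2-pyranone to a diene.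

How high is the barrier to this fragmentation, what reaction energy belongs to it, and how far do these numbers differ from one level of theory to another? The saddle point and the minima on both sides were optimised at B3LYP-D3(BJ)/def2-SVP, and each further level is a single point on those geometries. The level is B3LYP-D3(BJ)/def2-SVP in the gas phase and the energies are given in electronic energy, unless something else is named; a barrier is counted from the reactant at its lowest located minimum. For the optimised structures, the calculation gives a barrier in electronic energy above the reactant at its lowest located minimum at B3LYP-D3(BJ)/def2-SVP in the gas phase that comes to 45.8 kcal/mol. The two sides of the step are separated by a reaction energy of 4.5 kcal/mol in electronic energy between the separate, relaxed molecules of the two sides at B3LYP-D3(BJ)/def2-SVP in the gas phase.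

The first single point keeps the basis set of the optimisation and yields a barrier in electronic energy above the reactant at its lowest located minimum at B3LYP/def2-SVP//B3LYP-D3(BJ)/def2-SVP in the gas phase that comes to 46.9 kcal/mol. Going from B3LYP-D3(BJ)/def2-SVP to B3LYP/def2-SVP//B3LYP-D3(BJ)/def2-SVP, in electronic energy in the gas phase, raises the barrier, counted from the reactant at its lowest located minimum, by 1.1 kcal/mol. For the overall step, the same single point yields a reaction energy of -0.1 kcal/mol in electronic energy between the separate, relaxed molecules of the two sides at B3LYP/def2-SVP//B3LYP-D3(BJ)/def2-SVP in the gas phase.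

What happens when both the functional and the basis set are exchanged? The next single point has a barrier in electronic energy above the reactant at its lowest located minimum at M06-2X/6-311+G(d,p)//B3LYP-D3(BJ)/def2-SVP in the gas phase that comes to 52.8 kcal/mol. Going from B3LYP-D3(BJ)/def2-SVP to M06-2X/6-311+G(d,p)//B3LYP-D3(BJ)/def2-SVP, in electronic energy in the gas phase, raises the barrier, counted from the reactant at its lowest located minimum, by 7.0 kcal/mol. The diene and carbon dioxide then stand at a reaction energy of 4.2 kcal/mol in electronic energy between the separate, relaxed molecules of the two sides at M06-2X/6-311+G(d,p)//B3LYP-D3(BJ)/def2-SVP in the gas phase.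

The remaining two levels share one basis set and differ in the functional. One of them presents a barrier in electronic energy above the reactant at its lowest located minimum at ωB97X-D/def2-TZVP//B3LYP-D3(BJ)/def2-SVP in the gas phase that comes to 51.2 kcal/mol. Going from B3LYP-D3(BJ)/def2-SVP to ωB97X-D/def2-TZVP//B3LYP-D3(BJ)/def2-SVP, in electronic energy in the gas phase, raises the barrier, counted from the reactant at its lowest located minimum, by 5.4 kcal/mol. Its figure for the overall step is a reaction energy of 1.8 kcal/mol in electronic energy between the separate, relaxed molecules of the two sides at ωB97X-D/def2-TZVP//B3LYP-D3(BJ)/def2-SVP in the gas phase. The other level presents a barrier in electronic energy above the reactant at its lowest located minimum at ωB97M-V/def2-TZVP//B3LYP-D3(BJ)/def2-SVP in the gas phase that comes to 52.3 kcal/mol, together with a reaction energy of 3.8 kcal/mol in electronic energy between the separate, relaxed molecules of the two sides at ωB97M-V/def2-TZVP//B3LYP-D3(BJ)/def2-SVP in the gas phase. Going from B3LYP-D3(BJ)/def2-SVP to ωB97M-V/def2-TZVP//B3LYP-D3(BJ)/def2-SVP, in electronic energy in the gas phase, raises the barrier, counted from the reactant at its lowest located minimum, by 6.5 kcal/mol.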